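The forecaster's first thought on seeing the structures was to ask which atoms would have to meet. The structures are these: `CCC/[C:1](C)=[S+:6]/[O-:5].c1coc([C:9]#[CH:2])c1>>CCC[C@@:1]1(C)[S:6][O:5][CH:2]=[C:9]1c1ccco1`. As drawn, from left to right, this step is a 1,3-dipolar cycloaddition of a sulfine (a thiocarbonyl oxide) to an alkyne. Partner A is `CCC/[C:1](C)=[S+:6]/[O-:5]`, which bears C1, O5 and S6, and partner B is `[CH:2]#[C:9]c1ccco1`, which bears C2 and C9. In partner A, C1 carries a propyl and a methyl group and is double-bonded to S6, which bears O5. In partner B, C9 carries the furan ring and C2 is the terminal alkyne carbon. Two bonds form, C1-C9 and O5-C2, and the atoms C1, S6, O5, C2 and C9 end up in a five-membered ring.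

The forecaster reasoned that the C1-C9 contact would be the harder one to make, since the propyl and methyl groups of C1 would meet the furan ring of C9. It reasoned that the furan ring would polarise the alkyne, and it expected the oxygen end of the dipole to reach the terminal carbon C2 more readily. From this the forecaster expected O5-C2 to be the shorter of the two distances at the transition state, and it expected C1-C9 to stay longer. The forecaster argued that an alkyne should be a poorer partner than an alkene, since the linear triple bond would have to bend. It judged that the substituted carbon C1 would add to the cost of bond formation, and it guessed the barrier above the encounter complex accordingly. The forecaster reasoned that both forming bonds would stand partway along and that the alkyne would bend moderately, and it concluded that the transition state would be central.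

Turning to the calculation, the level is ωB97M-V/def2-TZVP//B3LYP-D3(BJ)/def2-SVP in the gas phase and the energies are given in free energy (low modes after Grimme, 1 atm), unless something else is named; a barrier is counted from the complex of the two partners. The path has a single stage, and the saddle point carries a single imaginary frequency of 469i cm-1. The optimised structure has a C1-C9 distance of 2.42 Å at the transition state. The forecast of 2.30 Å for C1-C9 came out 0.12 Å too short, which counts as a hit. Across the ring the same structure shows an O5-C2 distance of 1.95 Å, and the forecast of 2.05 Å for O5-C2 came out 0.10 Å too long, which counts as a hit. The product end of the path brings a C1-C9 distance of 1.53 Å at the product end of the path and an O5-C2 distance of 1.35 Å.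

How far have the bonds come at the saddle point? Here the charges are IAO charges and the bond orders are of Wiberg's kind, in the IAO basis, at B3LYP-D3(BJ)/def2-SVP. The two new contacts appear as C1-C9 with a bond order of 0.25 at the transition state and O5-C2 with a bond order of 0.40. The bonds already present in the partners stand as C1-S6 with a bond order of 1.33, C9-C2 with a bond order of 2.39 and S6-O5 with a bond order of 1.09. C1-C9 has covered 26% of the way to its product bond order, and O5-C2 has covered 36% of the way to its product bond order. On average the two forming bonds stand at 31% of their change in bond order. On the look of the transition state, the blind forecast that the transition state would be central does not hold: this is an early transition state.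

The energies remain. Over the whole step the calculation arrives at a reaction energy of -37.9 kcal/mol in free energy (low modes after Grimme, 1 atm) between the minima at the two ends of the path at ωB97M-V/def2-TZVP//B3LYP-D3(BJ)/def2-SVP in the gas phase. On the frontier orbitals of the two partners, the gap from the HOMO of partner B to the LUMO of partner A at B3LYP-D3(BJ)/def2-SVP, 4.5 eV, is smaller than the gap from the HOMO of partner A to the LUMO of partner B at B3LYP-D3(BJ)/def2-SVP, 5.4 eV. Distortion of the partners comes next, and the electronic distortion energy of partner B at B3LYP-D3(BJ)/def2-SVP in the gas phase, 10.4 kcal/mol, is smaller than that of partner A, 16.7 kcal/mol. Against this stands an electronic interaction energy of -14.3 kcal/mol between the two distorted partners at the transition state at B3LYP-D3(BJ)/def2-SVP in the gas phase. A first measure of the climb is a barrier in electronic energy above the separated molecules at B3LYP-D3(BJ)/def2-SVP in the gas phase that comes to 12.9 kcal/mol. The final figure for the climb is a barrier in free energy (low modes after Grimme, 1 atm) above the complex of the two partners at ωB97M-V/def2-TZVP//B3LYP-D3(BJ)/def2-SVP in the gas phase that comes to 31.0 kcal/mol. The blind forecast of 27.0 kcal/mol for the barrier in free energy (low modes after Grimme, 1 atm) above the complex of the two partners at ωB97M-V/def2-TZVP//B3LYP-D3(BJ)/def2-SVP in the gas phase came out 4.0 kcal/mol too low.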